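What stands on the reacting atoms of `c1ccc(-[c:5]2[cH:4][cH:7]o[cH:1]2)cc1.FC(F)[CH:9]=[O:6]>>FC(F)[C@H:9]1[C@H:7]2O[C@H:1]([C:5](c3ccccc3)=[CH:4]2)[O:6]1`? C1 and C7 are the two carbons bonded to the oxygen of the five-membered ring. The phenyl group sits on C5, next to C1, and C4 lies between C5 and C7. In the other molecule, C9 is the carbonyl carbon, it carries the difluoromethyl group, and O6 is its oxygen. What must change? Two bonds form, C7-C9 and C1-O6; C9-O6 drops to a single bond and C4-C5 rises to a double bond. As drawn, from left to right, this step is a hetero-Diels-Alder reaction of a diene with a heterodienophile. The path in question is the exo one, and its reacting atoms form a ring of six atoms at the transition state.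

What should the barrier be, judged from the structures alone? The forecaster reasoned that the ring would be a reluctant diene because the addition would destroy its delocalized stabilization. It reasoned that the carbonyl would be a reluctant partner with its strong pi bond. The forecaster expected the difluoromethyl group to help by pulling electron density from the carbonyl. It thought that the phenyl group would matter little. And the end of the step? The forecaster reasoned that two new single bonds would replace the carbonyl pi bond and the delocalization of the ring. It expected gains and costs to nearly cancel and the step to end downhill.

Any number needs a frame: here the level is ωB97M-V/def2-TZVP//B3LYP-D3(BJ)/def2-SVP in the gas phase, energies are told in electronic energy and a barrier is measured from the separated molecules, save where something else is named. How high is the saddle point, then? The calculation finds a 16.3 kcal/mol barrier above the separated molecules, in electronic energy at ωB97M-V/def2-TZVP//B3LYP-D3(BJ)/def2-SVP in the gas phase. The blind forecast of 19.0 kcal/mol for the barrier in electronic energy above the separated molecules at ωB97M-V/def2-TZVP//B3LYP-D3(BJ)/def2-SVP in the gas phase came out 2.7 kcal/mol too high.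

From which point is the climb read? The two partners also form a complex, which gives a 21.2 kcal/mol barrier above the complex of the two partners, in electronic energy at ωB97M-V/def2-TZVP//B3LYP-D3(BJ)/def2-SVP in the gas phase.

Does the method move the number? Keeping the structures of the saddle point and of the minima on both sides as B3LYP-D3(BJ)/def2-SVP gave them, the barrier in electronic energy above the separated molecules in the gas phase is 14.3 kcal/mol at B3LYP-D3(BJ)/def2-SVP, 12.8 kcal/mol at B3LYP-D3(BJ)/6-31G(d), 17.3 kcal/mol at M06-2X/def2-TZVP, 10.5 kcal/mol at PBE0-D3(BJ)/def2-SVP and 16.3 kcal/mol at ωB97M-V/def2-TZVP. How large is each change against the level of the geometries? Take them one at a time: in electronic energy in the gas phase, the change from B3LYP-D3(BJ)/def2-SVP to B3LYP-D3(BJ)/6-31G(d)//B3LYP-D3(BJ)/def2-SVP lowers the barrier, counted from the separated molecules, by 1.5 kcal/mol. Next, in electronic energy in the gas phase, the change from B3LYP-D3(BJ)/def2-SVP to M06-2X/def2-TZVP//B3LYP-D3(BJ)/def2-SVP raises the barrier, counted from the separated molecules, by 3.0 kcal/mol. And in electronic energy in the gas phase, the change from B3LYP-D3(BJ)/def2-SVP to PBE0-D3(BJ)/def2-SVP//B3LYP-D3(BJ)/def2-SVP lowers the barrier, counted from the separated molecules, by 3.8 kcal/mol.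

Last comes the question of a surrounding medium. Going from the gas phase to a conductor-like polarizable continuum model of toluene at B3LYP-D3(BJ)/def2-SVP, in electronic energy, moves the barrier, counted from the separated molecules, by 0.1 kcal/mol: the two values count as about the same, and going from the gas phase to the SMD (solvation model based on density) continuum model of toluene at B3LYP-D3(BJ)/def2-SVP, in electronic energy, moves the barrier, counted from the separated molecules, by 0.2 kcal/mol: the two values count as about the same. Then the second solvent: going from the gas phase to a conductor-like polarizable continuum model of acetonitrile at B3LYP-D3(BJ)/def2-SVP, in electronic energy, moves the barrier, counted from the separated molecules, by 0.2 kcal/mol: the two values count as about the same, and going from the gas phase to the SMD (solvation model based on density) continuum model of acetonitrile at B3LYP-D3(BJ)/def2-SVP, in electronic energy, moves the barrier, counted from the separated molecules, by 0.5 kcal/mol: the two values count as about the same.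

Where does the step lead? The calculation arrives at a reaction energy that comes to -7.4 kcal/mol between the separate, relaxed molecules of the two sides, in electronic energy at ωB97M-V/def2-TZVP//B3LYP-D3(BJ)/def2-SVP in the gas phase. The blind forecast of -5.0 kcal/mol for the reaction energy in electronic energy between the separate, relaxed molecules of the two sides at ωB97M-V/def2-TZVP//B3LYP-D3(BJ)/def2-SVP in the gas phase came out 2.4 kcal/mol too high. The path has a reaction energy that comes to -2.5 kcal/mol between the minima at the two ends of the path, in electronic energy at ωB97M-V/def2-TZVP//B3LYP-D3(BJ)/def2-SVP in the gas phase. The same path shows a reaction energy that comes to 2.9 kcal/mol between the minima at the two ends of the path, in electronic energy at B3LYP-D3(BJ)/def2-SVP in the gas phase.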